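`[N-:9]=[N+:4]=[O:8].CO[C:5](C)=[CH2:1]`

Start with the bonds O8-C1 and N9-C5, the two you have to make in `[N-:9]=[N+:4]=[O:8].CO[C:5](C)=[CH2:1]>>CO[C@:5]1(C)[N:9]=[N:4][O:8][CH2:1]1`. As drawn, from left to right, this step is a 1,3-dipolar cycloaddition of nitrous oxide to an alkene. What are you starting from? Nitrous oxide is a chain of three atoms, N9, N4 and O8, drawn with a negative formal charge on the terminal N9 and a positive one on the central N4. And the alkene? C1 is a methylene end with two hydrogens, and C5 carries a methoxy group and a methyl group. What happens to the drawn double bonds? O8-N4 drops to a single bond, and so does C1-C5. In the product you can trace a ring of five atoms: C1, C5, N9, N4, O8. You will find no formal charge there, and C5, bound to N9, C1, the methoxy oxygen and the methyl carbon, is drawn as a stereocentre. Each barrier stands above the separated molecules; barriers are told in electronic energy, at B3LYP-D3(BJ)/def2-SVP; a solvent model enters by single points alone, on the geometries optimised in the gas phase. From a conductor-like polarizable continuum model of acetonitrile to the SMD (solvation model based on density) continuum model of acetonitrile this step's barrier goes from 28.8 kcal/mol to 27.1 kcal/mol; the shift with the change of model is -1.7 kcal/mol. Among the steps counted for the class, 284 in all, the same change of model shifts the barrier by -1.5 kcal/mol in the median, and by -1.9 kcal/mol to -1.2 kcal/mol in eight of ten; this step belongs to those counted and lies within that span. As for a further step of this class, the barrier in the conductor-like model of acetonitrile less 1.5 kcal/mol serves as the estimate of the one in the SMD model of acetonitrile; that estimate has a margin of 0.4 kcal/mol, the farthest that the span runs from its median; the margin takes up the spread of the shift: how near a continuum model comes to a real solvent is another matter. Taking this step as the case, 28.8 kcal/mol less 1.5 kcal/mol is 27.3 kcal/mol; the barrier computed in the SMD model of acetonitrile is 27.1 kcal/mol; the two lie 0.2 kcal/mol apart, inside the margin; the barrier in the conductor-like model of acetonitrile, left as it is, lies 1.7 kcal/mol from the value computed in the SMD model of acetonitrile.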